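Bonds to make and break in `COc1cccc([C:8](=O)[O:7]/[CH:2]=[CH:5]\[CH:1]=[N:9]\C)c1>>COc1cccc([C:8](=O)[N:9](C)/[CH:1]=[CH:5]\[CH:2]=[O:7])c1`: N9-C8 forms and O7-C8 breaks. Reading the left side along the chain: the carbonyl carbon C8 carries the methoxy-substituted benzene ring and is bonded to O7. O7 stands on C2, C2 is double-bonded to C5, C5 is joined to C1, and C1 is double-bonded to N9, which bears a methyl group. On the right side, C8 stands on N9, which keeps its methyl group, and O7 is now the aldehyde oxygen on C2. The chain changes as drawn too: C1-C5 rises to a double bond, C2-O7 rises to a double bond, N9-C1 drops to a single bond and C5-C2 drops to a single bond. The benzene ring and its methoxy group stay untouched in the drawing. The step drawn here, read from left to right, is a 1,5-shift of an acyl group from oxygen to nitrogen.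

Structures first. The saddle point and the minima on both sides were optimised at B3LYP-D3(BJ)/def2-SVP in gas phase. Every other level in these notes is a single point on those structures. Open questions: how high is the saddle point above the reactant? How far does that number differ from level to level? And how far apart do the two ends of the step lie? Convention for what comes next: barriers are counted from the reactant at its lowest located minimum; unless something else is named they are given in electronic energy, in the gas phase, at B3LYP-D3(BJ)/def2-SVP.

Shifts before barriers, and I take the levels by name. Start with the level whose name opens like the geometry's own: going from B3LYP-D3(BJ)/def2-SVP to B3LYP/6-31G(d)//B3LYP-D3(BJ)/def2-SVP, in electronic energy in the gas phase, raises the barrier, counted from the reactant at its lowest located minimum, by 3.7 kcal/mol. Then come two levels that share a functional and differ in basis set. For the first of the pair, going from B3LYP-D3(BJ)/def2-SVP to M06-2X/6-31G(d)//B3LYP-D3(BJ)/def2-SVP, in electronic energy in the gas phase, raises the barrier, counted from the reactant at its lowest located minimum, by 1.6 kcal/mol. For the second, going from B3LYP-D3(BJ)/def2-SVP to M06-2X/6-311+G(d,p)//B3LYP-D3(BJ)/def2-SVP, in electronic energy in the gas phase, moves the barrier, counted from the reactant at its lowest located minimum, by 0.1 kcal/mol, which counts as about the same. Two levels remain, each with a functional of its own and both with one basis set. Taking one of them, going from B3LYP-D3(BJ)/def2-SVP to PBE0-D3(BJ)/def2-TZVP//B3LYP-D3(BJ)/def2-SVP, in electronic energy in the gas phase, moves the barrier, counted from the reactant at its lowest located minimum, by 0.7 kcal/mol, which counts as about the same. For the other, going from B3LYP-D3(BJ)/def2-SVP to ωB97M-V/def2-TZVP//B3LYP-D3(BJ)/def2-SVP, in electronic energy in the gas phase, moves the barrier, counted from the reactant at its lowest located minimum, by 0.5 kcal/mol, which counts as about the same.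

Now the barriers themselves, in that order. The reference point for all the shifts is a barrier in electronic energy above the reactant at its lowest located minimum at B3LYP-D3(BJ)/def2-SVP in the gas phase that comes to 12.9 kcal/mol. Next on the list stands a barrier in electronic energy above the reactant at its lowest located minimum at B3LYP/6-31G(d)//B3LYP-D3(BJ)/def2-SVP in the gas phase that comes to 16.6 kcal/mol. The pair with the shared functional opens with a barrier in electronic energy above the reactant at its lowest located minimum at M06-2X/6-31G(d)//B3LYP-D3(BJ)/def2-SVP in the gas phase that comes to 14.5 kcal/mol. Its second member gives a barrier in electronic energy above the reactant at its lowest located minimum at M06-2X/6-311+G(d,p)//B3LYP-D3(BJ)/def2-SVP in the gas phase that comes to 13.0 kcal/mol. The remaining two entries are a barrier in electronic energy above the reactant at its lowest located minimum at PBE0-D3(BJ)/def2-TZVP//B3LYP-D3(BJ)/def2-SVP in the gas phase that comes to 12.2 kcal/mol. and, for the last level, a barrier in electronic energy above the reactant at its lowest located minimum at ωB97M-V/def2-TZVP//B3LYP-D3(BJ)/def2-SVP in the gas phase that comes to 13.4 kcal/mol.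

Last question, the two ends of the step, in the same order of levels. The computed starting entry is a reaction energy in electronic energy between the separate, relaxed molecules of the two sides at B3LYP-D3(BJ)/def2-SVP in the gas phase that comes to -5.7 kcal/mol. Next on the list stands a reaction energy in electronic energy between the separate, relaxed molecules of the two sides at B3LYP/6-31G(d)//B3LYP-D3(BJ)/def2-SVP in the gas phase that comes to -2.7 kcal/mol. The shared-functional pair opens with a reaction energy in electronic energy between the separate, relaxed molecules of the two sides at M06-2X/6-31G(d)//B3LYP-D3(BJ)/def2-SVP in the gas phase that comes to -2.7 kcal/mol. Its second member gives a reaction energy in electronic energy between the separate, relaxed molecules of the two sides at M06-2X/6-311+G(d,p)//B3LYP-D3(BJ)/def2-SVP in the gas phase that comes to -4.7 kcal/mol. The fifth entry is a reaction energy in electronic energy between the separate, relaxed molecules of the two sides at PBE0-D3(BJ)/def2-TZVP//B3LYP-D3(BJ)/def2-SVP in the gas phase that comes to -5.7 kcal/mol. The list closes with a reaction energy in electronic energy between the separate, relaxed molecules of the two sides at ωB97M-V/def2-TZVP//B3LYP-D3(BJ)/def2-SVP in the gas phase that comes to -4.0 kcal/mol.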